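How high is the barrier to turning the amide in each of these two molecules? The drawings come first, and the answer is then built from them step by step. Here is `N(c1ccccc1)C(=O)c1nn2c(c1)[CH2:1][N:4]([C:6](=[O:5])[c:2]1[nH]ccc1C)[CH2:3]CC2`, molecule A, and here is `Nc1nc2c([CH2:11][N:8]([CH2:12]C2)[C:10]([CH:13]2CC[CH2:7]2)=[O:9])c(NCCCC)n1`, molecule B. In both, a carbonyl carbon carries an oxygen and a ring nitrogen, and that nitrogen bears a methylene carbon on each side, both inside the ring. In molecule A the axis is C6-N4: C6 bears a pyrrole ring through C2, and the ring around N4 is fused to a pyrazole that carries a phenyl amide side chain. In molecule B the axis is C10-N8: C10 bears a cyclobutane ring through C13, and the ring around N8 is fused to a pyrimidine that carries an amino group and a butylamino group. The step, each time, is a turn around the carbon-nitrogen bond of a tertiary amide. The task at each axis is to follow which ring carbon on the nitrogen faces the carbonyl oxygen, and the labels make that possible. The source of both geometries and energies is OrbMol v2, a neural network potential. On N4 the two carbons to watch are C1, which sits on the pyrazole, and C3, which continues into a chain of methylene carbons. C3 and C1 of molecule A trade places: C3 is on the side of O5 before the turn, C1 after the turn. C6-N4 of molecule A goes from 1.38 Å before the turn to 1.45 Å in the transition structure and to 1.38 Å after the turn. C2-C6 of molecule A turns as well on the way. That bond joins the pyrrole ring to the carbonyl carbon. Gas-phase electronic energy is meant, counted from the first minimum. The turn costs a barrier of 10.6 kcal/mol for molecule A. Each barrier comes from one starting conformer only. Counted from the start, the final form of molecule A is 1.1 kcal/mol higher. The potential was built to copy ωB97M-V in def2-TZVPD. The second drawing is read the same way, with the cyclobutane ring in the place of the pyrrole ring. On N8, C11 sits on the pyrimidine and C12 on a methylene carbon of the same ring. The side of O9 of molecule B is held by C11 before the turn and by C12 after the turn. The torsion angle O9-C10-N8-C11 of molecule B goes from about 0° before the turn to 64° at the transition state and to about 175° after the turn. The dihedral angle O9-C10-N8-C12 of molecule B goes from about -170° before the turn to -59° in the transition structure and to about 5° after the turn. C10-N8 of molecule B reads 1.45 Å in the transition state, against 1.36 Å before the turn and 1.37 Å after the turn. The angle sum at N8 of molecule B reads about 330° at the transition state, against 359° before the turn and 360° after the turn. Before the turn C10-O9 of molecule B is 1.22 Å, at the saddle point 1.20 Å, after the turn 1.22 Å. C10-C13 of molecule B goes from 1.51 Å before the turn to 1.50 Å in the transition state and to 1.51 Å after the turn. At the transition state both groups on N8 of molecule B lean toward O9, one on each face of the carbonyl plane. C10-C13 of molecule B turns as well on the way. The cyclobutane ring hangs on C13, and C7 is one of its ring carbons. The dihedral angle N8-C10-C13-C7 of molecule B goes from about -85° before the turn to 176° at the transition state and to about 175° after the turn. The path passes through a saddle point 16.0 kcal/mol above the start for molecule B. A single saddle point was computed per molecule, and others may exist. The end minus the start of molecule B is 0.9 kcal/mol, too little to call one the lower. The barrier of molecule B is 5.4 kcal/mol higher than that of molecule A. The two drawings part at the group on the carbonyl carbon and at the ring around the nitrogen. These are different molecules, so a gap in barrier need not come from the axis alone.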